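`C/[C:1](=[N:7]\c1ccc(Br)cc1)[O:3][c:5]1ccccc1`

On this drawing the bond to make is C5-N7 and the bond to break is C5-O3: `C/[C:1](=[N:7]\c1ccc(Br)cc1)[O:3][c:5]1ccccc1>>C[C:1]([N:7](c1ccc(Br)cc1)[c:5]1ccccc1)=[O:3]`. As drawn, from left to right, this step is a Chapman rearrangement.

On the left stands an aryl imidate. Its central carbon, C1, carries a methyl group, a double bond to N7 and a single bond to O3. The oxygen O3 has C5 as its other partner, and C5 is the ring carbon of an unsubstituted phenyl group. The two ring carbons next to C5 each bear a hydrogen, with no substituent at either ortho position. The nitrogen N7 has two partners in this molecule: C1 and a ring carbon of a para-bromophenyl group, with the bromine opposite the nitrogen on that ring.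

On the right stands an acetamide with two aryl groups on its nitrogen. C5 passes from O3 to N7. C1-O3 rises to a double bond, which gives the carbonyl group of the amide, and C1-N7 drops to a single bond. The nitrogen N7 has three partners in this molecule: C1, C5 and the ring carbon of the para-bromophenyl group. It carries no hydrogen. The oxygen O3 has C1 as its one partner and has no bond to either ring. Neither molecule carries a formal charge, and the atoms on the two sides are the same in kind and number, which makes the amide an isomer of the imidate.

Only the level of the energy changes: the geometries are those of B3LYP-D3(BJ)/def2-SVP; a reaction energy is the difference between the reactant and the product, each at its lowest located minimum; the comparison is of electronic energies in the gas phase. This step's reaction energy is -16.0 kcal/mol at B3LYP-D3(BJ)/def2-SVP and -14.6 kcal/mol at ωB97M-V/def2-TZVP: a shift of +1.4 kcal/mol. For this class (151 counted steps), the median shift is +1.2 kcal/mol and eight of ten fall between 0.0 kcal/mol and +2.1 kcal/mol; this step is among those counted and lies inside that span. For a further step of this class, the reaction energy at ωB97M-V/def2-TZVP is estimated as the one at B3LYP-D3(BJ)/def2-SVP plus 1.2 kcal/mol, give or take 1.2 kcal/mol (how far the span above reaches from its median); the margin is on the shift between the two levels alone, not on how accurate either level is. On this step: -16.0 kcal/mol plus 1.2 kcal/mol gives -14.8 kcal/mol, where ωB97M-V/def2-TZVP gives -14.6 kcal/mol; the difference, 0.2 kcal/mol, is inside the margin.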